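Note to self: start from the drawings. Both reactions pair a substituted furan with the same dienophile, `N#C/[CH:6]=[CH:4]\C#N`, which has a cyano group on each of C6 and C4. The furan `CC[c:1]1[cH:8][cH:7][cH:5]o1` has an ethyl group on C1, the furan `Cl[c:1]1[cH:8][cH:7][cH:5]o1` has a chlorine atom there, and nothing else differs. C1 is a ring carbon bonded to the oxygen, and it is a reacting atom: C1-C6 forms, and C5-C4 forms at the other end of the diene. C8-C7 rises to a double bond, while C1-C8, C7-C5 and C6-C4 each drop to a single bond. The reacting atoms form a ring of six atoms, and the path is exo.

The forecaster reasoned that the barrier would depend mainly on how well the furan gives electrons to the electron-poor dienophile. The ethyl group should raise the donor orbital of the ring as a weak donor. The chlorine atom should pull density out of the ring and lower that orbital. The forecaster expected the ethyl member to have the lower barrier. It expected a moderate difference because the dienophile was strongly activated and the group sat at only one of the two forming bonds.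

Energies are given in electronic energy at ωB97M-V/def2-TZVP//B3LYP-D3(BJ)/def2-SVP in the gas phase, unless something else is named, and a barrier is counted from the separated molecules. On the order of the two members, the blind forecast that the ethyl member would have the lower barrier holds: the barrier in electronic energy above the separated molecules at ωB97M-V/def2-TZVP//B3LYP-D3(BJ)/def2-SVP in the gas phase for the ethyl member, 14.1 kcal/mol, is lower than that for the chloro member, 17.8 kcal/mol. The blind forecast of 1.5 kcal/mol for the gap by which the ethyl member would lie below the other, both barriers taken in electronic energy above the separated molecules at ωB97M-V/def2-TZVP//B3LYP-D3(BJ)/def2-SVP in the gas phase, came out 2.2 kcal/mol too small. In the calculation, the barrier in electronic energy above the separated molecules at ωB97M-V/def2-TZVP//B3LYP-D3(BJ)/def2-SVP in the gas phase of the chloro member lies 3.7 kcal/mol above that of the ethyl member.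

Now each transition state. The group stands on C1. The bond to ask about next is C1-C6. By bond order is meant the Wiberg bond order in the IAO basis, at B3LYP-D3(BJ)/def2-SVP. For that bond and the progress of both forming bonds, the two members are about the same in the C1-C6 distance, the mean share of their change in bond order that the two forming bonds have made and the synchronicity, all at the transition state. The other new bond is C5-C4, at the end of the diene that carries a hydrogen. There, C5-C4 at the transition state of the ethyl member, 2.00 Å, is shorter than that bond at the transition state of the chloro member, 2.04 Å. Each structure also lets its two new bonds be set side by side. C1-C6 at the transition state of the ethyl member, 2.20 Å, is longer than C5-C4, 2.00 Å. C5-C4 at the transition state of the chloro member, 2.04 Å, is shorter than C1-C6, 2.18 Å. As for the place on the path, the transition state is central in both members.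

At the product end of the step, the reaction energy in electronic energy between the separate, relaxed molecules of the two sides at ωB97M-V/def2-TZVP//B3LYP-D3(BJ)/def2-SVP in the gas phase for the chloro member, -13.3 kcal/mol, is higher than that for the ethyl member, -14.7 kcal/mol. A second pair of barriers belongs in these notes: the barrier in electronic energy above the separated molecules at B3LYP-D3(BJ)/def2-SVP in the gas phase for the chloro member, 15.6 kcal/mol, is higher than that for the ethyl member, 12.5 kcal/mol.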